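`C[C:1]1=[CH:5][C@@H:7](Cl)[O:8]1`

A methyl group sits on C1, C7 bears a chlorine atom and one hydrogen, and C5, the carbon between them, carries one hydrogen: `C[C:1]1=[CH:5][C@@H:7](Cl)[O:8]1>>C[C:1](/[CH:5]=[CH:7]\Cl)=[O:8]`. As drawn, from left to right, this step is a four-electron ring opening of a 2H-oxete. The reactant is a four-membered ring of C1, C5, C7 and O8, with a double bond between C1 and C5; C7 is its one stereocentre as drawn. The product is an open-chain ketone with the methyl group and a chlorinated vinyl group on the carbonyl carbon C1. On the product side, the O8-C7 bond is gone, and O8 is bonded to C1 alone. O8-C1 rises to a double bond, which is the carbonyl group of the ketone. C5-C7 rises to a double bond, and C1-C5 drops to a single bond. As drawn, the chlorine atom on C7 and the carbonyl carbon C1 stand cis across C5-C7. Electronic energies in the gas phase are used throughout; the geometries come from B3LYP-D3(BJ)/def2-SVP and stay the same at both levels; a reaction energy is the difference between the reactant and the product, each at its lowest located minimum. For this step the calculation gives a reaction energy of -26.1 kcal/mol at B3LYP-D3(BJ)/def2-SVP and of -21.1 kcal/mol at ωB97M-V/def2-TZVP; that is a shift of +5.0 kcal/mol. Among the 319 steps counted for this class, the shift has a median of +4.3 kcal/mol, eight of ten from +2.6 kcal/mol to +5.8 kcal/mol; among those counted, this step lies inside that span. For a further step in this class, its reaction energy at B3LYP-D3(BJ)/def2-SVP plus 4.3 kcal/mol stands for the one at ωB97M-V/def2-TZVP; the margin is 1.7 kcal/mol (how far the span above reaches from its median); the margin tells how well the one level can stand in for the other in this class, not how accurate either is. This step by the rule: -26.1 kcal/mol plus 4.3 kcal/mol comes to -21.8 kcal/mol, against -21.1 kcal/mol at ωB97M-V/def2-TZVP; the difference, 0.7 kcal/mol, is inside the margin.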